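What can I read off the drawing of this step, atom by atom, on each side of the arrow?

Start with the groups that sit on and next to the reacting atoms, all of them visible in the labelled reaction: `C/[N:9]=[CH:1]/[CH:5]=[CH:7]\[O:3][C:6](=O)c1cc(F)cc(F)c1>>C[N:9](/[CH:1]=[CH:5]\[CH:7]=[O:3])[C:6](=O)c1cc(F)cc(F)c1`. As drawn, from left to right, this step is a 1,5-shift of an acyl group from oxygen to nitrogen.

Take the left side. The reactant is an open chain of five atoms in the order N9, C1, C5, C7, O3, and it holds an imine and an enol ester in one molecule. N9 carries a methyl group and a double bond to C1, and C1 bears one hydrogen. C5 and C7 bear one hydrogen each and share a double bond, on which C1 and O3 stand cis. O3 is bonded to C7 and to C6, the acyl carbon. C6 carries a carbonyl oxygen and a phenyl ring, and that ring has two fluorine atoms, both meta to the ring carbon bonded to C6.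

Now the right side. The product is an amide, and its nitrogen N9 has three carbon partners: the methyl carbon, C1 and C6. N9-C6 is the new bond, and O3-C6 is gone. Along the chain, N9-C1 drops to a single bond, C1-C5 rises to a double bond, C5-C7 drops to a single bond and C7-O3 rises to a double bond. O3 is now the oxygen of an aldehyde group, with C7 as its carbon. On the C1-C5 double bond, N9 and C7 stand cis.

Each reaction energy is taken between the reactant and the product, each at its lowest located minimum; only the level of the energy changes: the geometries are those of B3LYP-D3(BJ)/def2-SVP; the energies are electronic, in the gas phase. The reaction energy of this step is -6.1 kcal/mol at B3LYP-D3(BJ)/def2-SVP, -3.4 kcal/mol at ωB97M-V/def2-TZVP; that is a shift of +2.7 kcal/mol. Within the class, over 156 counted steps, shifts run from +0.7 kcal/mol to +3.4 kcal/mol in eight cases of ten, with a median of +2.6 kcal/mol; this step is among those counted and lies inside that span. For a further step of this class, add 2.6 kcal/mol to its reaction energy at B3LYP-D3(BJ)/def2-SVP to estimate the one at ωB97M-V/def2-TZVP, give or take 1.9 kcal/mol (how far the span above reaches from its median); such a margin covers the move from one level to the other and says nothing of the error left at the second. Worked on this step, -6.1 kcal/mol plus 2.6 kcal/mol makes -3.5 kcal/mol; at ωB97M-V/def2-TZVP the calculation gives -3.4 kcal/mol; 0.1 kcal/mol apart, inside the margin.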